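A: On seeing `c1cc(ccc1C(F)(F)F)/[CH:2]=[CH:3]/C(N1C(=O)N(CC1)C(C(C)(C)C)=O)=O.[CH:4]1=[CH:7][CH:5]=[CH:6]C1>>O=C1N(CCN1C(=O)C(C)(C)C)C(=O)[C@H:3]1[C@@H:6]2C[C@@H:4]([CH:7]=[CH:5]2)[C@@H:2]1c1ccc(C(F)(F)F)cc1` the forecaster thought at once of the imide carbonyl next to the double bond. In kind, the step is a Diels-Alder reaction.

B: What did it make of that carbonyl?

A: It reasoned that the carbonyl drew electron density out of the double bond. It concluded that C2 was the electrophilic end of the alkene. The forecaster thought that the carbonyl could stabilise the charge building up at C3. The forecaster judged that the para trifluoromethyl group would slightly raise the electrophilicity of the alkene.

B: Where did that put the new bonds?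

A: The diene should attack C2 first. The forecaster concluded that C2-C4 should be shorter than C3-C6 in the transition state.

B: The aryl ring stands on C2 itself. What did the forecaster do with that?

A: It argued that the ring would get in the way at that carbon. It thought that conjugation with the double bond would be lost as C2 pyramidalised. The forecaster expected a moderate gap between the two distances, with nothing extreme.

B: And the height of the barrier?

A: The forecaster reasoned from a simple acrylate meeting cyclopentadiene. It thought that the aryl group would add to that barrier because conjugation would be lost and the alkene would be disubstituted.

B: What about attraction between the partners?

A: It pictured the substrate stacking the diene against its aryl ring and imide. The forecaster assumed that part of this attraction would be gone at the transition state. The forecaster expected no help from a Lewis acid or from polar stabilisation in the gas phase.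

B: Now the calculation. How high is the climb?

A: Both energies and geometries were taken from OrbMol v2, a neural network potential. The potential imitates ωB97M-V/def2-TZVPD. Geometries and energies both carry a correction from a small network taught on similar steps at the potential's target DFT level. Barriers count from the partners' complex, as gas-phase electronic energy. The climb comes out as an activation barrier of 18.9 kcal/mol. The blind forecast of 23.0 kcal/mol for the barrier lay 4.1 kcal/mol too high. Only one starting arrangement and conformer of the partners was followed.

B: What of the product?

A: This step carries a reaction energy that comes to -18.7 kcal/mol from one end of the path to the other. Its new bonds show C2-C4 at 1.57 Å at the product end of the path and a C3-C6 distance of 1.57 Å at the end of the path.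

B: What does the saddle point say about its bonds?

A: Charges and Wiberg bond orders are those of GFN2-xTB. The new bonds show a bond order of 0.36 for C2-C4 at the saddle and a bond order of 0.28 for C3-C6. The alkene bond of the substrate carries a bond order of 1.41 for C3-C2. The ring of the cyclopentadiene has a bond order of 1.43 for C4-C7, a bond order of 1.41 for C7-C5 and a bond order of 1.47 for C5-C6.

B: And between the partners?

A: There, the substrate has taken up electron density at the transition state, and the cyclopentadiene has given up electron density at the saddle point.

B: Which distances does the saddle point have?

A: The optimised structure shows C2-C4 of length 2.12 Å at the transition state. The forecast of 2.14 Å for C2-C4 lay 0.02 Å too long. For the other new bond the computation yields a C3-C6 length of 2.28 Å at the saddle. The forecast of 2.33 Å for C3-C6 was 0.05 Å too long. The carbonyl group on the alkene lies under the diene (endo), and the other approach is not told here.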